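Student: When people quote "the barrier" of a step, which number do they mean, given that one saddle point seems to come with several?

Tutor: Let us take a real case and start with its bonds, in `CN1[CH2:3][CH:4]=[C:8](Cc2ccccc2)[CH2:5]1>>Cn1[cH:3][cH:4][c:8](Cc2ccccc2)[cH:5]1.[H][H]`. The bond H3-H5 forms, while H3-C3 and C5-H5 break. Inside the ring, C3-C4 and C8-C5 each rise to a double bond, and C4-C8 drops to a single bond. C3 and C5 both sit next to the ring nitrogen, which carries the methyl group, and C8 carries the benzyl group.

The step drawn here, read from left to right, is a loss of dihydrogen from a five-membered ring (a 1,4-elimination across the ring).

So we have one reactant, one saddle point and two products. How high does that saddle point stand? How many values does its height take as we change the kind of energy? And from which point do we start counting?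

We need a convention before any value. Unless something else is named, an energy here is an electronic energy at ωB97M-V/def2-TZVP on geometries from B3LYP-D3(BJ)/def2-SVP in the gas phase, and a barrier is counted from the reactant at its lowest located minimum.

On that convention, the calculation arrives at a barrier in electronic energy above the reactant at its lowest located minimum at ωB97M-V/def2-TZVP//B3LYP-D3(BJ)/def2-SVP in the gas phase that comes to 48.5 kcal/mol. That is our starting value, and we now walk through the other kinds of energy, one at a time.

The next one along is a barrier in electronic energy with zero-point energy above the reactant at its lowest located minimum at ωB97M-V/def2-TZVP//B3LYP-D3(BJ)/def2-SVP in the gas phase that comes to 44.1 kcal/mol.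

The enthalpy of activation is the enthalpy of the transition state minus the enthalpy of the reactant, the heat that must be taken up at constant pressure to reach the saddle point.

For this ring, the step needs a barrier in enthalpy above the reactant at its lowest located minimum at ωB97M-V/def2-TZVP//B3LYP-D3(BJ)/def2-SVP in the gas phase that comes to 43.7 kcal/mol.

Then we come to a barrier in free energy (harmonic, 1 atm) above the reactant at its lowest located minimum at ωB97M-V/def2-TZVP//B3LYP-D3(BJ)/def2-SVP in the gas phase that comes to 44.7 kcal/mol.

The treatment of the low modes is the next choice, and here it gives a barrier in free energy (low modes after Grimme, 1 atm) above the reactant at its lowest located minimum at ωB97M-V/def2-TZVP//B3LYP-D3(BJ)/def2-SVP in the gas phase that comes to 44.6 kcal/mol.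

The standard state is the final choice on our walk. With it, the calculation has a barrier in free energy (harmonic, 1 M) above the reactant at its lowest located minimum at ωB97M-V/def2-TZVP//B3LYP-D3(BJ)/def2-SVP in the gas phase that comes to 44.7 kcal/mol. Alongside that stands a barrier in free energy (low modes after Grimme, 1 M) above the reactant at its lowest located minimum at ωB97M-V/def2-TZVP//B3LYP-D3(BJ)/def2-SVP in the gas phase that comes to 44.6 kcal/mol.

Now to the starting point of the count. This step has one reacting molecule, with no partner, so no complex of two molecules comes into it. The path does have a reactant end of its own, and that minimum gives us another place to start. From there, the saddle point stands at a barrier in electronic energy above the minimum at the reactant end of the path at ωB97M-V/def2-TZVP//B3LYP-D3(BJ)/def2-SVP in the gas phase that comes to 48.5 kcal/mol.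

That leaves the far end of the path, where `Cn1ccc(Cc2ccccc2)c1` and `[H][H]` appear. The calculation places that end at a reaction energy in electronic energy between the minima at the two ends of the path at B3LYP-D3(BJ)/def2-SVP in the gas phase that comes to 4.2 kcal/mol. Beside it stands a reaction energy in electronic energy between the minima at the two ends of the path at ωB97M-V/def2-TZVP//B3LYP-D3(BJ)/def2-SVP in the gas phase that comes to 5.8 kcal/mol.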